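Question: what does the step `C[CH:4]=[C:6]=O.COC(OC)[CH:7]=[O:9]>>COC(OC)[C@H:7]1[C@H:4](C)[C:6](=O)[O:9]1` do to its bonds, and what reaction energy does it carry?

A methyl group sits on C4 of the ketene `C[CH:4]=[C:6]=O`, and C4 is double-bonded to C6, the central carbon of the ketene. A dimethoxymethyl group, one carbon bearing two methoxy groups, sits on C7 of the aldehyde `COC(OC)[CH:7]=[O:9]`, and C7 is double-bonded to the carbonyl oxygen O9. Each of C4 and C7 also carries one hydrogen.

As drawn, from left to right, this step is a [2+2] cycloaddition of a ketene with a carbonyl compound to a beta-lactone.

The product side is a single molecule, `COC(OC)[C@H:7]1[C@H:4](C)[C:6](=O)[O:9]1`, with a four-membered ring. Two bonds form. C4-C7 is a new bond, and it joins the carbon bearing the methyl group to the carbon bearing the dimethoxymethyl group. C6-O9 is the other new bond, and it joins the central carbon of the ketene to the oxygen of the aldehyde. C4-C6 drops to a single bond. C7-O9 drops to a single bond as well. O9 is now the ring oxygen of the lactone, and C6 is its carbonyl carbon. C4 and C7 are both stereocentres in the product as drawn, each with a defined configuration.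

In this class two molecules become one; each reaction energy is the difference between the separate, relaxed molecules of the two sides: what the product side has, less what the reactant side has; the geometries, the harmonic frequencies and the energies all come from one level, B3LYP-D3(BJ)/def2-SVP in the gas phase; 298.15 K, every species an ideal gas at 1 atm. This step's reaction energy: -39.2 kcal/mol in electronic energy, -20.7 kcal/mol in free energy; the correction is +18.5 kcal/mol. +14.7 kcal/mol is the entropy term by itself: two freely moving molecules have become one, which trades translation and rotation for vibration; the rest of the correction, +3.8 kcal/mol, is zero-point energy and thermal enthalpy. Across all classes, over 22,021 computed steps in which two molecules become one (none larger than 28 non-hydrogen atoms), the correction has a median of +18.1 kcal/mol, and four in five lie between +16.1 kcal/mol and +19.7 kcal/mol; for a step whose class is not counted, that gives: electronic reaction energy plus 18.1 kcal/mol, margin 2.0 kcal/mol. That count is mostly of cycloadditions, though, and a whole class of any kind can lie outside its margin, often at about 15 kcal/mol. Set apart as this class, 383 counted steps show a median correction of +18.2 kcal/mol, with +17.1 kcal/mol to +19.0 kcal/mol for four in five; this step's own correction lies inside that range. On a further step of the class the estimate of the reaction energy in free energy is its electronic reaction energy plus 18.2 kcal/mol, give or take 1.1 kcal/mol, as far as that range reaches from the median; it is the correction's spread that the margin measures: how accurate the reaction energy is at this level is another matter. Worked on this step, the rule by the count of molecules gives -21.1 kcal/mol; computed: -20.7 kcal/mol; 0.4 kcal/mol apart, inside the count's margin of 2.0 kcal/mol. The class's rule on this step: -39.2 kcal/mol plus 18.2 kcal/mol gives -21.0 kcal/mol, 0.3 kcal/mol from the computed -20.7 kcal/mol, inside the class's margin of 1.1 kcal/mol; here the class's rule comes nearer.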